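The forecaster thought at once of a ring closing in `C[C:6]#[N+:7][CH2-:3].C[C:8]#[C:5]c1cccc(C#N)c1>>C[C:6]1=[N:7][CH2:3][C:8](C)=[C:5]1c1cccc(C#N)c1`. The step drawn here, read from left to right, is a 1,3-dipolar cycloaddition of a nitrile ylide to an alkyne. Partner A is `[CH2-:3][N+:7]#[C:6]C`, which bears C3, C6 and N7, and partner B is `C[C:8]#[C:5]c1cccc(C#N)c1`, which bears C5 and C8.

The drawing can be read without any calculation. In partner A, N7 sits between C3 and C6. C3 is a methylene carbon and C6 carries a methyl group. Partner A is drawn with a negative charge on C3 and a positive charge on N7. In partner B, C8 carries a methyl group and C5 carries a benzene ring with a cyano group at the meta position. C6-C5 and C3-C8 are the two new bonds. C5-C8 is drawn triple in partner B and double in the product, and C6-N7 is drawn triple in partner A and double in the product. The product has a five-membered ring holding one nitrogen.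

The forecaster reasoned that closing this ring would be strongly exothermic. It concluded that the transition state should sit early on the path. The forecaster pictured C3 as strongly nucleophilic and C6 as the electrophilic end of partner A. The forecaster argued that C3 would seek C8 because the ring on C5 could spread out negative character developing there. It expected C3-C8 to be considerably shorter than C6-C5 at the transition state. C6-C5 should stay long, with the ring holding partial charge at C5. The forecaster thought the methyl group on C8 and the ring on C5 would hold the approach back somewhat. It reasoned that a very reactive ylide and the cyano group should help the attack. From these points the forecaster guessed a figure for the barrier above the complex, and it guessed a distance for each forming bond.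

Now to the calculation, and to the separate partners. Partner A has the HOMO of partner A at -5.3 eV at B3LYP-D3(BJ)/def2-SVP and the LUMO of partner A at -0.1 eV at B3LYP-D3(BJ)/def2-SVP. Partner B has the HOMO of partner B at -6.8 eV at B3LYP-D3(BJ)/def2-SVP and the LUMO of partner B at -1.7 eV at B3LYP-D3(BJ)/def2-SVP. Across the pair, the gap from the HOMO of partner B to the LUMO of partner A at B3LYP-D3(BJ)/def2-SVP, 6.6 eV, is larger than the gap from the HOMO of partner A to the LUMO of partner B at B3LYP-D3(BJ)/def2-SVP, 3.6 eV.

The path crosses a saddle point with a single imaginary frequency of 318i cm-1. The path runs in one stage.

What I want to know about any ring closure is how close the two ends have come at the top. Take the new bonds one at a time. The optimised structure has C6-C5 at 2.50 Å at the transition state. The forecast of 2.60 Å for C6-C5 was 0.10 Å too long, which counts as a hit. The other new bond appears in the same structure, with C3-C8 at 2.45 Å. The forecast of 2.25 Å for C3-C8 was 0.20 Å too short. C6-C5 at the transition state, 2.50 Å, is longer than C3-C8, 2.45 Å. For scale, the product has C6-C5 at 1.49 Å at the product end of the path and C3-C8 at 1.51 Å.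

The motion across the saddle point can be split between the two bonds. Of the stretching of the two forming bonds in the imaginary mode, C6-C5 makes up 26%.

Distances are only part of the story, so bond orders and charges come next. Here the bond orders are of Wiberg's kind, in the IAO basis and the charges are IAO charges, at B3LYP-D3(BJ)/def2-SVP. The saddle point has a bond order of 0.16 for C6-C5 at the transition state and a bond order of 0.22 for C3-C8. Alongside them stand a bond order of 2.52 for C5-C8 and a bond order of 1.41 for C3-N7. C6-C5 has covered 15% of the way to its product bond order, and C3-C8 has covered 22% of the way to its product bond order. The two forming bonds have made 18% of their change in bond order on average, with a synchronicity of 0.81 at the transition state. On where this saddle point stands along the path, the blind forecast that the transition state would be early holds: the transition state is early.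

The methylene end of partner A has -0.31 e on C3 at the reactant end of the path beside -0.27 e on C3 at the transition state. Its other reacting end has -0.05 e on C6 at the reactant end of the path beside 0.08 e on C6 at the transition state. In partner B, the ring-bearing carbon has -0.07 e on C5 at the reactant end of the path beside -0.10 e on C5 at the transition state. The methyl-bearing carbon has -0.02 e on C8 at the reactant end of the path beside -0.05 e on C8 at the transition state.

Energy comes last. Unless something else is named, an energy here is an electronic energy at ωB97M-V/def2-TZVP on geometries from B3LYP-D3(BJ)/def2-SVP in the gas phase, and a barrier is counted from the complex of the two partners. Across the whole step the calculation gives a reaction energy of -90.5 kcal/mol in electronic energy between the minima at the two ends of the path at ωB97M-V/def2-TZVP//B3LYP-D3(BJ)/def2-SVP in the gas phase. The climb to the saddle point comes out as a 12.7 kcal/mol barrier in electronic energy above the complex of the two partners at ωB97M-V/def2-TZVP//B3LYP-D3(BJ)/def2-SVP in the gas phase. The blind forecast of 13.0 kcal/mol for the barrier in electronic energy above the complex of the two partners at ωB97M-V/def2-TZVP//B3LYP-D3(BJ)/def2-SVP in the gas phase was 0.3 kcal/mol too high, which counts as a hit.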